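How high does the barrier stand when an amide attached to an aromatic ring turns about its carbon-nitrogen bond? The question is put here to two drawings: `Fc1cncc(Oc2cn[cH:1][c:2]([NH:5][C:8]([c:3]3c(F)c(Cl)cc[cH:4]3)=[O:6])n2)c1`, case A, and `N#Cc1ccc2ccc[c:10]([NH:15][C:16]([C@:9]3([OH:11])CC[C@@H](NCc4cc5c(cn4)OCCO5)CC3)=[O:13])c2[n:12]1`, case B. In each the step is a rotation about the bond from carbon to nitrogen of an N-aryl amide. The moving part looks alike in both drawings: a carbonyl carbon bonded to the amide nitrogen, which holds one hydrogen and one aromatic ring carbon, and that ring carbon has a ring nitrogen nearby. The surroundings differ. In case A, N5 sits on C2 of a pyrazine ring, whose far side carries a fluorinated pyridine through an ether oxygen, while C8 sits on C3 of a benzene ring with fluorine on the neighbouring carbon and chlorine on the next. In case B, N15 sits on C10 of a quinoline bearing a nitrile, with N12 across the ring fusion, while C16 sits on C9 of a cyclohexane ring, the carbon that also holds hydroxyl oxygen O11. Case B thus offers H15 two neighbours in the drawing, O11 and N12. The origin of structures and energies is a neural network potential, OrbMol v2. Case A is taken first, and each path is read at the amide bond, at the nitrogen and at the bonds on either flank. Energies are gas-phase electronic energy, counted from the first minimum. The rotation begins with a climb of 12.5 kcal/mol to the saddle point for case A. Each barrier comes from one starting conformer only. Counted from the start, the final form of case A is 4.7 kcal/mol higher, and that form then faces a return barrier of case A of 7.8 kcal/mol. H5 and C2 of case A trade places: H5 is on the side of O6 in the form it leaves, C2 in the form it reaches. The torsion angle O6-C8-N5-H5 of case A moves from about 10° through 123° at the saddle point to about 170°, and in the form it leaves the dihedral angle O6-C8-N5-C2 of case A is about -160°, at the saddle point -100°, in the form it reaches about 0°. At the transition state both groups on N5 of case A lean away from O6, one on each face of the carbonyl plane. At the transition state C8-N5 of case A comes to 1.44 Å; it is 1.38 Å in the form it leaves and 1.38 Å in the form it reaches. The angle sum at N5 of case A moves from 359° through about 345° at the transition state to 359°. In the form it leaves C8-C3 of case A is 1.50 Å, at the transition state 1.50 Å, in the form it reaches 1.51 Å. The group joined through N5-C2 of case A turns as well: the twist about N5-C2 (zero when flat) of case A goes from about 15° in the form it leaves to about 0° in the transition structure and to about 35° in the form it reaches. C8-C3 of case A turns as well on the way: the departure from flat about C8-C3 of case A is about 40° in the form it leaves, about 0° at the transition state and about 5° in the form it reaches. The same motion in the quinoline amide meets an 18.2 kcal/mol barrier for case B. The second minimum of case B sits 12.4 kcal/mol above the first, and from there the path holds a barrier of 5.8 kcal/mol for the way back of case B. The side of O13 of case B is held by C10 in the form it leaves and by H15 in the form it reaches. At the transition state the torsion angle O13-C16-N15-H15 of case B comes to 108°; it is about 180° in the form it leaves and about 15° in the form it reaches, and the torsion O13-C16-N15-C10 of case B reads -124° in the transition state, against about 0° in the form it leaves and about 175° in the form it reaches. At the transition state C10 and H15 of case B straddle the carbonyl plane and lean away from O13. C16-N15 of case B is 1.36 Å in the form it leaves, 1.44 Å at the saddle point and 1.37 Å in the form it reaches. The sum of the three bond angles at N15 of case B reads about 340° at the saddle, against 360° in the form it leaves and 358° in the form it reaches. The two neighbours of the amide hydrogen are followed next. The distance H15···O11 of case B is 2.0 Å in the form it leaves, 2.7 Å at the saddle and 3.7 Å in the form it reaches. H15···N12 of case B goes from 2.2 Å in the form it leaves to 2.2 Å at the saddle point and to 3.0 Å in the form it reaches. A turn about C10-N15 of case B comes with the motion. C16-C9 of case B turns as well on the way: the dihedral angle N15-C16-C9-O11 of case B is about -15° in the form it leaves, 7° in the transition state and about 40° in the form it reaches. C16-C9 of case B stays at 1.53 Å throughout. Set side by side, the two paths yield one comparison. Case B has the higher barrier, 5.7 kcal/mol above that of case A. The two amides carry distinct rings on both flanks, and only case B holds a hydroxyl beside its carbonyl. These are different molecules, so a gap in barrier need not come from the axis alone. Both paths rest on one method of calculation. OrbMol v2 approximates ωB97M-V with def2-TZVPD. The survey of paths has a boundary too. Each molecule has one located transition state here, and others may exist.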